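`C1CC12[CH:2]=[CH:8][CH:5]=[CH:1]2.C/[CH:9]=[CH:4]/C=O`

Two bonds have to be made. C2-C9 forms, and C1-C4 forms. I read both off `C1CC12[CH:2]=[CH:8][CH:5]=[CH:1]2.C/[CH:9]=[CH:4]/C=O>>C[C@H:9]1[C@@H:2]2C3(CC3)[C@@H:1]([CH:5]=[CH:8]2)[C@@H:4]1C=O`. C2 and C1 are the two ends of the diene unit in `C1=CC2(C=C1)CC2`, and both are attached to the spiro carbon that carries the cyclopropane. C9 and C4 are the two alkene carbons of `C/[CH:9]=[CH:4]/C=O`. C9 bears the methyl group. C4 bears the aldehyde group.

Now the rest of the bookkeeping. C2-C8 drops to a single bond. C5-C1 drops to a single bond. C9-C4 drops to a single bond. C8-C5 rises to a double bond. Nothing is cut outright. The product is `C[C@@H]1[C@@H](C=O)[C@@H]2C=C[C@H]1C21CC1`, with the cyclopropane untouched.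

At the saddle point the reacting atoms form a ring of six atoms: C2, C8, C5, C1, C4, C9. The approach is exo, and the diene is s-cis. The structures were optimised at B3LYP-D3(BJ)/def2-SVP. Every other level reuses them.

How high is the barrier? How does the number move when the level changes? I fix the convention: what follows is electronic energy at B3LYP-D3(BJ)/def2-SVP in the gas phase wherever nothing else is named, with each barrier counted from the separated molecules.

For the climb the calculation gives a 12.0 kcal/mol barrier in electronic energy above the separated molecules at B3LYP-D3(BJ)/def2-SVP in the gas phase. For the other side it gives a reaction energy of -20.0 kcal/mol in electronic energy between the separate, relaxed molecules of the two sides at B3LYP-D3(BJ)/def2-SVP in the gas phase.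

I keep the name and go to the next basis set. The calculation gives a 17.0 kcal/mol barrier in electronic energy above the separated molecules at B3LYP-D3(BJ)/def2-TZVP//B3LYP-D3(BJ)/def2-SVP in the gas phase. As for the shift, set against B3LYP-D3(BJ)/def2-SVP, B3LYP-D3(BJ)/def2-TZVP//B3LYP-D3(BJ)/def2-SVP raises the barrier, counted from the separated molecules, by 5.0 kcal/mol, both in electronic energy in the gas phase. The reaction comes out as a reaction energy of -11.9 kcal/mol in electronic energy between the separate, relaxed molecules of the two sides at B3LYP-D3(BJ)/def2-TZVP//B3LYP-D3(BJ)/def2-SVP in the gas phase.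

Next name in the list. The calculation gives a 9.5 kcal/mol barrier in electronic energy above the separated molecules at PBE0-D3(BJ)/def2-SVP//B3LYP-D3(BJ)/def2-SVP in the gas phase. Here, set against B3LYP-D3(BJ)/def2-SVP, PBE0-D3(BJ)/def2-SVP//B3LYP-D3(BJ)/def2-SVP lowers the barrier, counted from the separated molecules, by 2.5 kcal/mol, both in electronic energy in the gas phase. Its partner level yields a 13.5 kcal/mol barrier in electronic energy above the separated molecules at PBE0-D3(BJ)/def2-TZVP//B3LYP-D3(BJ)/def2-SVP in the gas phase. For that one, set against B3LYP-D3(BJ)/def2-SVP, PBE0-D3(BJ)/def2-TZVP//B3LYP-D3(BJ)/def2-SVP raises the barrier, counted from the separated molecules, by 1.5 kcal/mol, both in electronic energy in the gas phase.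

Two levels remain. The calculation gives a 14.3 kcal/mol barrier in electronic energy above the separated molecules at ωB97M-V/def2-SVP//B3LYP-D3(BJ)/def2-SVP in the gas phase. Then, set against B3LYP-D3(BJ)/def2-SVP, ωB97M-V/def2-SVP//B3LYP-D3(BJ)/def2-SVP raises the barrier, counted from the separated molecules, by 2.3 kcal/mol, both in electronic energy in the gas phase. What does the final level do? The calculation gives a 20.0 kcal/mol barrier in electronic energy above the separated molecules at ωB97X-D/def2-TZVP//B3LYP-D3(BJ)/def2-SVP in the gas phase. On the shift, set against B3LYP-D3(BJ)/def2-SVP, ωB97X-D/def2-TZVP//B3LYP-D3(BJ)/def2-SVP raises the barrier, counted from the separated molecules, by 8.0 kcal/mol, both in electronic energy in the gas phase. Outside that comparison, ωB97M-V/def2-TZVP, which benchmarks usually find more accurate, gives this step a barrier of 18.4 kcal/mol and a reaction energy of -23.1 kcal/mol on the same geometries.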